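A: Which bonds change in this step, and what can be said about its barrier?

B: Begin with the groups on the reacting atoms, as they stand in `Br[C:4]#[N+:2][O-:1].COC(=O)[C:5]#[C:9]C(F)(F)F>>COC(=O)[c:5]1[o:1][n:2][c:4](Br)[c:9]1C(F)(F)F`. As drawn, from left to right, this step is a 1,3-dipolar cycloaddition of a nitrile oxide to an alkyne. In the nitrile oxide `Br[C:4]#[N+:2][O-:1]`, a bromine atom sits on C4, and C4 is joined by a triple bond to N2, which carries a formal positive charge. N2 is also bonded to O1, which carries the formal negative charge. The alkyne `COC(=O)[C:5]#[C:9]C(F)(F)F` has its triple bond between C5 and C9. C5 bears a methyl ester group through the carbonyl carbon, and C9 bears a trifluoromethyl group, so neither alkyne carbon carries a hydrogen. C4 and O1 are the two ends of the carbon-nitrogen-oxygen chain, and each of them bonds to one alkyne carbon: C4-C9 forms, and O1-C5 forms. The triple bond C4-N2 drops to a double bond, and the triple bond C9-C5 drops to a double bond. The product `COC(=O)[c:5]1[o:1][n:2][c:4](Br)[c:9]1C(F)(F)F` is an isoxazole, a five-membered ring of O1, N2, C4, C9 and C5, and it carries neither formal charge.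

All barriers rest on electronic energies from B3LYP-D3(BJ)/def2-SVP; the zero of every barrier is the separated molecules; the structures are the gas-phase ones throughout, and a solvent model is laid on them in single-point calculations. In the gas phase this step's barrier is 3.9 kcal/mol; in a conductor-like polarizable continuum model of acetonitrile it is 5.7 kcal/mol, a shift of +1.8 kcal/mol with the change of medium. Taking the 285 counted steps of the class together, a median shift of +2.0 kcal/mol is found, and a span of +1.1 kcal/mol to +2.9 kcal/mol for eight of ten; this step belongs to those counted and lies within that span. When a further step of the class is taken up, its barrier in the gas phase plus 2.0 kcal/mol stands for the one in the conductor-like model of acetonitrile, in most cases within 0.9 kcal/mol, the farthest that the span runs from its median; the margin speaks of the shift alone and leaves open whether the continuum model is right. Worked through for this step, 3.9 kcal/mol plus 2.0 kcal/mol equals 5.9 kcal/mol, and the calculation in the conductor-like model of acetonitrile has 5.7 kcal/mol; the gap, 0.2 kcal/mol, lies inside the margin; without the 2.0 kcal/mol of the rule the gap is 1.8 kcal/mol.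

How often such an estimate holds was counted on some computed cases of the class; for further cases it may hold less often.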